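As drawn, the reactant `[H]/N=C\[C:5](=[O:1])[CH:8](C)[CH:4]=O` carries three groups around the reacting atoms. C5 is a ketone carbon, doubly bonded to O1 and joined on its other side to an imine carbon. C8 is a saturated carbon next to C5; it bears a methyl group, one hydrogen and the formyl carbon C4. In the product `[H]/N=C\[C:5]([O:1][CH:4]=O)=[CH:8]\C` the formyl group sits on O1. Two changes are needed for this: C4-O1 forms, and C8-C4 breaks. Along with them C8-C5 rises to a double bond and C5-O1 drops to a single bond. No hydrogen changes its place. The reacting atoms C8, C4, O1 and C5 close a ring of four atoms at the transition state.

What would one expect from these structures alone? The forecaster reasoned that the migrating carbon is a carbonyl carbon with a low-lying empty orbital that a lone pair on O1 could engage. It reasoned that O1 would therefore attach to C4 while the old bond to C8 was still largely intact. The break of C8-C4 was expected to come only afterwards, as the new double bond develops. The forecaster pictured one saddle point between these two phases, so that the path would run in two stages. Since neither change should be complete at the saddle, the forecaster judged that the transition state would be central. The forecaster argued that a four-membered acyl migration should cost a good deal of energy, yet that the acyl carbon would bridge more smoothly than a migrating hydrogen or alkyl group.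

Two conventions are needed to follow the computed path. On energies: unless something else is named, an energy here is an electronic energy at B3LYP-D3(BJ)/def2-SVP in the gas phase, and a barrier is counted from the minimum at the reactant end of the path. On bonding: by bond order is meant the Wiberg bond order in the IAO basis, by charge the IAO charge.

The place to look at the reactant end of the path is the gap between C4 and O1, set beside the bond that still ties the formyl group to C8. 2% into the stretch of the path in which the bonds change, the electronic energy at B3LYP-D3(BJ)/def2-SVP in the gas phase stands at 14.7 kcal/mol above the minimum at the reactant end of the path; C4-O1 is 2.24 Å long (bond order 0.06), C8-C4 is 1.58 Å long (0.90).

Where does the top of the path lie? In the calculation, the transition state comes at 46% of the stretch of the path in which the bonds change. Regarding this location, the blind forecast that the transition state would be central holds: judged by how far the bond changes have come, the transition state is central. The climb to the saddle point comes out as a barrier in electronic energy above the minimum at the reactant end of the path at B3LYP-D3(BJ)/def2-SVP in the gas phase that comes to 46.7 kcal/mol. A single-point energy on the same geometry gives a barrier in electronic energy above the minimum at the reactant end of the path at ωB97M-V/def2-TZVP//B3LYP-D3(BJ)/def2-SVP in the gas phase that comes to 49.5 kcal/mol. The blind forecast of 38.0 kcal/mol for the barrier in electronic energy above the minimum at the reactant end of the path at B3LYP-D3(BJ)/def2-SVP in the gas phase lies 8.7 kcal/mol under the calculated value.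

How are the two main bond changes distributed along the path? For the new bond, C4-O1 is half changed at 49% of the stretch of the path in which the bonds change. For the old one, C8-C4 is half changed at 42% of that stretch. As to the sequence, the blind forecast that C4-O1 would change before C8-C4 along the path has the numbers leaning against it: they put C8-C4 ahead, though not by enough on every measure for a firm call. On the profile as a whole, the forecast that the path would run in two stages does not hold: the path has a single stage.

What remains is the product end, where the same two distances are worth reading once more, now with the formyl group on oxygen. 98% into the stretch of the path in which the bonds change, the electronic energy at B3LYP-D3(BJ)/def2-SVP in the gas phase stands at 13.2 kcal/mol above the minimum at the reactant end of the path; C4-O1 is 1.40 Å long (bond order 0.94), C8-C4 is 2.62 Å long (0.03).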